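`COC(=O)[CH:2]=[N+:4]=[N-:5].COC[CH:3]=[S:6]`

With C2-S6 and N5-C3 to be made, and with C2-N4 and S6-C3 to drop to single bonds, what does the step `COC(=O)[CH:2]=[N+:4]=[N-:5].COC[CH:3]=[S:6]>>COC[C@@H:3]1[N:5]=[N:4][C@@H:2](C(=O)OC)[S:6]1` involve, and what barrier does the calculation give for it?

The step drawn here, read from left to right, is a 1,3-dipolar cycloaddition of a diazo compound to a thiocarbonyl group.

The diazo compound is `COC(=O)[CH:2]=[N+:4]=[N-:5]`, methyl diazoacetate. Its three reacting atoms form the chain C2, N4, N5. C2 carries one hydrogen and the methyl ester group and is doubly bonded to N4. N4 bears a formal positive charge, and N5, the terminal atom of the chain, bears a formal negative charge. The thiocarbonyl partner is `COC[CH:3]=[S:6]`, a thioaldehyde. Its carbon, C3, carries one hydrogen and a methoxymethyl group and is doubly bonded to S6, which has no other substituent.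

The two molecules are joined at both ends of the chain. C2-S6 forms, linking the carbon that carries the ester group to the sulfur atom. N5-C3 forms, linking the terminal nitrogen to the thiocarbonyl carbon. C2-N4 drops to a single bond, and S6-C3 drops to a single bond. N4 and N5 are drawn with a double bond on both sides of the arrow. Every atom of both molecules remains in the product.

The product is `COC[C@@H:3]1[N:5]=[N:4][C@@H:2](C(=O)OC)[S:6]1`, with a new ring of five atoms: C2, N4, N5, C3 and S6. It carries no formal charges. C2 now bears the ester group and one hydrogen, C3 bears the methoxymethyl group and one hydrogen, and S6 stands between them.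

Counted from the separated molecules: electronic energies, gas phase, geometries from B3LYP-D3(BJ)/def2-SVP throughout. This step's barrier is 2.9 kcal/mol at B3LYP-D3(BJ)/def2-SVP and 5.7 kcal/mol at B3LYP-D3(BJ)/def2-TZVP: it moves by +2.8 kcal/mol. Its class, 34 steps computed alike, has a median of +3.1 kcal/mol for that change, with eight of ten from +2.2 kcal/mol to +4.0 kcal/mol: this step lies inside that span. For a next step of this class computed alike: add the class's median to the barrier at B3LYP-D3(BJ)/def2-SVP and allow for 0.9 kcal/mol: in eight of ten or more of these steps the sum lay that near the barrier at B3LYP-D3(BJ)/def2-TZVP. For this step the sum is 6.0 kcal/mol and the barrier at B3LYP-D3(BJ)/def2-TZVP 5.7 kcal/mol: 0.3 kcal/mol apart, within the allowance; with nothing added the two barriers lie 2.8 kcal/mol apart; this step is itself among the 34 steps counted.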